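`O=[N+]([O-])c1cccc(/[CH:5]=[CH:2]\[CH2:4][O:8][CH:7]=[CH2:9])c1`

What does exchanging one group on C5 do to the barrier and the transition state of the rearrangement `O=[N+]([O-])c1cccc(/[CH:5]=[CH:2]\[CH2:4][O:8][CH:7]=[CH2:9])c1>>O=[N+]([O-])c1cccc([C@@H:5]([CH2:9][CH:7]=[O:8])[CH:2]=[CH2:4])c1`? This reaction carries a 3-nitrophenyl group on C5. Its partner, `N#CC/[CH:5]=[CH:2]\[CH2:4][O:8][CH:7]=[CH2:9]>>N#CC[C@@H:5]([CH2:9][CH:7]=[O:8])[CH:2]=[CH2:4]`, carries a cyanomethyl group on that same atom and differs in nothing else. The drawings can be read along one chain: C5 is double-bonded to C2, C2 is joined to C4, C4 to O8, O8 to C7, and C7 is double-bonded to C9. In both reactions C9-C5 forms and O8-C4 breaks. C7-O8 and C4-C2 each rise to a double bond, and C9-C7 and C2-C5 each drop to a single bond. The reacting atoms form a ring of six atoms, a chair at the saddle point in both members. The varied group therefore stands directly on an atom that gains a bond. Two questions are open: how high is the barrier with each group, and how do the bonds at the saddle point respond to the exchange?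

Unless something else is named, barriers are counted from the reactant at its lowest located minimum and given in electronic energy, in the gas phase, at ωB97M-V/def2-TZVP//B3LYP-D3(BJ)/def2-SVP. For the barrier itself, from the cyanomethyl member to the 3-nitrophenyl member the barrier in electronic energy above the reactant at its lowest located minimum at ωB97M-V/def2-TZVP//B3LYP-D3(BJ)/def2-SVP in the gas phase goes up by 2.8 kcal/mol, from 33.3 kcal/mol to 36.1 kcal/mol.

Now the saddle points. Bond orders are Wiberg bond orders in the IAO basis, at B3LYP-D3(BJ)/def2-SVP. The varied group stands on C5. The bond to ask about next is therefore C9-C5, the new bond at that atom. The two members are about the same in the mean share of their change in bond order that the two forming and breaking bonds have made and the share of its change in bond order that C9-C5 has made, all at the transition state. The breaking bond comes next, and in the chain C2 lies between C5 and C4. For this bond, O8-C4 has covered 54% of the way to its product bond order at the transition state of the cyanomethyl member, and O8-C4 has covered 59% of the way to its product bond order at the transition state of the 3-nitrophenyl member. Which of the two bonds has come further in each member? O8-C4 is further along than C9-C5 at the transition state of the cyanomethyl member, and at the transition state of the 3-nitrophenyl member, O8-C4 is further along than C9-C5. How evenly do the two bonds change? The synchronicity at the transition state of the 3-nitrophenyl member, 0.67, is smaller than that at the transition state of the cyanomethyl member, 0.74. Where along the path does the saddle point stand? In the calculation, the transition state is central in both members.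

Where does the step end? The reaction energy in electronic energy between the reactant and the product, each at its lowest located minimum at ωB97M-V/def2-TZVP//B3LYP-D3(BJ)/def2-SVP in the gas phase for the 3-nitrophenyl member, -16.2 kcal/mol, is higher than that for the cyanomethyl member, -19.7 kcal/mol. For the two barriers once more, the barrier in electronic energy above the reactant at its lowest located minimum at B3LYP-D3(BJ)/def2-SVP in the gas phase for the cyanomethyl member, 27.8 kcal/mol, is lower than that for the 3-nitrophenyl member, 30.9 kcal/mol.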